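Look at the reactant `[H]/N=C1/CC=C(N)N1O` as it is drawn, and use the labelled version `[H]/N=[C:5]1/C[CH:9]=[C:6](N)[N:3]1O` to find your way. You have a five-membered ring. N3 carries a hydroxyl group and sits between two ring carbons. One of these is C5, which bears an exocyclic imine nitrogen. The other is C6, which bears an amino group and is drawn with a double bond to C9. A methylene carbon joins C9 and C5 and completes the ring.

Now look at the product `[H]/N=[C:5]1/C[C@H:9]1/[C:6](N)=[N:3]/O`. What has to happen? C5-C9 forms, and N3-C5 breaks. C5, the methylene carbon and C9 then make a three-membered ring. N3-C6 rises to a double bond, and C6-C9 drops to a single bond. The four reacting atoms N3, C5, C9 and C6 form a ring of four atoms in the transition state.

What would you say from the structures alone? A forecaster who saw no number reasoned that the product should lie above the reactant in energy, so that the transition state should look like the product and be late. The forecaster thought that N3-C5 would loosen before C5-C9 closes. It reasoned that the amino group would push electron density through C6 toward N3, and that the imine nitrogen would support C5 as the bond stretches. The forecaster pictured C5-C9 forming in the same continuous motion, so no intermediate was expected and the path would run in one stage. It expected the loss of ring conjugation and the small ring of the product to make the climb costly.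

Two conventions come next, and then we walk. For the energies, the level is B3LYP-D3(BJ)/def2-SVP in the gas phase and the energies are given in electronic energy, unless something else is named; a barrier is counted from the minimum at the reactant end of the path. For the bonds, bond orders are Wiberg bond orders in the IAO basis.

Where do the atoms stand in the middle of the stretch? Keep your eye on the ring nitrogen and on the gap across the ring: at 49% of the stretch of the path in which the bonds change the electronic energy at B3LYP-D3(BJ)/def2-SVP in the gas phase is 53.8 kcal/mol above the minimum at the reactant end of the path, with C5-C9 at 2.14 Å (bond order 0.16), N3-C5 at 1.94 Å (0.56).

Where is the top of the path? In the calculation the transition state lies at 67% of the stretch of the path in which the bonds change. On its position: the blind forecast that the transition state would be late does not hold: judged by how far the bond changes have come, the transition state is central.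

Now step just beyond the top and look at the same two distances again: at 74% of the stretch of the path in which the bonds change the electronic energy at B3LYP-D3(BJ)/def2-SVP in the gas phase is 60.4 kcal/mol above the minimum at the reactant end of the path, with C5-C9 at 1.86 Å (bond order 0.57), N3-C5 at 2.15 Å (0.23).

Does anything interrupt the motion on the way? On the shape of the path: the blind forecast that the path would run in one stage holds: along the path the bonds change in one stage.

Which of the two bonds moves when? For the new bond, C5-C9 is half changed at 69% of the stretch of the path in which the bonds change. For the old bond, N3-C5 is half changed at 52% of that stretch. On the sequence: the blind forecast that N3-C5 would change before C5-C9 along the path has the numbers leaning in its favour: they put N3-C5 ahead, though not by enough on every measure for a firm call.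

How high is the climb? The calculation gives a barrier in electronic energy above the minimum at the reactant end of the path at B3LYP-D3(BJ)/def2-SVP in the gas phase that comes to 61.9 kcal/mol. On the same geometries the second level gives a barrier in electronic energy above the minimum at the reactant end of the path at ωB97M-V/def2-TZVP//B3LYP-D3(BJ)/def2-SVP in the gas phase that comes to 64.3 kcal/mol. On the height: the blind forecast of 46.0 kcal/mol for the barrier in electronic energy above the minimum at the reactant end of the path at B3LYP-D3(BJ)/def2-SVP in the gas phase lies 15.9 kcal/mol under the calculated value.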